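What can be trusted before any energy appears? Start with the drawing itself: `COC[C:4]#[N+:6][S-:7].FC(F)(F)Oc1ccc([C:1]#[N:9])cc1>>COC[c:4]1[n:6][s:7][c:1](-c2ccc(OC(F)(F)F)cc2)[n:9]1`. On the left, C4 carries a methoxymethyl group and is triply bonded to N6. N6 bears a formal positive charge and carries S7, which ends the chain with a formal negative charge. In the partner, C1 is the cyano carbon, bonded to a benzene ring with a trifluoromethoxy group in the para position, and N9 is the cyano nitrogen. Two bonds form: C4-N9 and S7-C1. The product holds a five-membered ring with one sulfur and two nitrogens, and the methoxymethyl group and the benzene ring both remain on it as substituents.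

The step drawn here, read from left to right, is a 1,3-dipolar cycloaddition of a nitrile sulfide to a cyano group.

What has to be known next? How high is the barrier between the two sides? Counted from what, and in which kind of energy? Does its height stay put when the method changes? Where does the step end? One saddle point can carry several numbers, all correct, and a sceptic accepts none of them until the convention is named.

The setting, unless another is named: electronic energy, ωB97M-V/def2-TZVP//B3LYP-D3(BJ)/def2-SVP, the gas phase, with a barrier measured from the separated molecules.

This saddle point has a 6.4 kcal/mol barrier in electronic energy above the separated molecules at ωB97M-V/def2-TZVP//B3LYP-D3(BJ)/def2-SVP in the gas phase.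

What is that figure worth by itself? The question now is how much of it belongs to the structures and how much to the method laid over them. Holding the geometries fixed separates the two: one set of structures, the saddle point and the minima on both sides as optimised at B3LYP-D3(BJ)/def2-SVP, gives a barrier in electronic energy above the separated molecules in the gas phase of 2.5 kcal/mol at B3LYP-D3(BJ)/def2-SVP, 3.5 kcal/mol at B3LYP-D3(BJ)/6-31G(d), 8.5 kcal/mol at ωB97X-D/6-311+G(d,p), 6.3 kcal/mol at ωB97X-D/def2-SVP and 6.4 kcal/mol at ωB97M-V/def2-TZVP.

A list of values still leaves each switch to be inspected, one pair at a time, against the method that produced the geometries. What does the opening pair show? In electronic energy in the gas phase, the change from B3LYP-D3(BJ)/def2-SVP to B3LYP-D3(BJ)/6-31G(d)//B3LYP-D3(BJ)/def2-SVP moves the barrier, counted from the separated molecules, by 1.0 kcal/mol: the two values count as about the same.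

Is the next pair of the same size? In electronic energy in the gas phase, the change from B3LYP-D3(BJ)/def2-SVP to ωB97X-D/6-311+G(d,p)//B3LYP-D3(BJ)/def2-SVP raises the barrier, counted from the separated molecules, by 6.0 kcal/mol.

And the remaining pair? In electronic energy in the gas phase, the change from B3LYP-D3(BJ)/def2-SVP to ωB97X-D/def2-SVP//B3LYP-D3(BJ)/def2-SVP raises the barrier, counted from the separated molecules, by 3.8 kcal/mol.

One question is left open: where does the step lead?

The step has a reaction energy that comes to -49.2 kcal/mol in electronic energy between the minima at the two ends of the path at ωB97M-V/def2-TZVP//B3LYP-D3(BJ)/def2-SVP in the gas phase.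

The path shows a reaction energy that comes to -44.0 kcal/mol in electronic energy between the minima at the two ends of the path at B3LYP-D3(BJ)/def2-SVP in the gas phase.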